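The nitro member: `C/[N:2]=[CH:5]/[CH:3]=[C:8](/[N+](=O)[O-])[CH3:9]>>C[NH:2]/[CH:5]=[CH:3]\[C:8]([N+](=O)[O-])=[CH2:9]`. The 4-acetylphenyl member: `CC(=O)c1ccc(/[C:8](=[CH:3]/[CH:5]=[N:2]/C)[CH3:9])cc1>>CC(=O)c1ccc([C:8](/[CH:3]=[CH:5]\[NH:2]C)=[CH2:9])cc1`. As drawn, from left to right, either reaction is a [1,5] sigmatropic shift of hydrogen from a methyl group, cis to the imine carbon and facing the lone pair of nitrogen, to the nitrogen of a 1-azadiene, giving a dienamine.

Same in both members: the chain N2, C5, C3, C8, C9, with H9 at its C9 end. In the reactant, N2 is double-bonded to C5, C5 is single-bonded to C3, and C3 is double-bonded to C8. C9 is a methyl carbon on C8 and holds H9. N2 also carries a methyl group, and no bond of that group changes as drawn.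

The H9-N2 bond forms and the H9-C9 bond breaks. In the same step, C9-C8 rises to a double bond, C3-C5 rises to a double bond, C8-C3 drops to a single bond and C5-N2 drops to a single bond.

The one group that differs sits on C8. In the nitro member, C8 is bonded directly to the nitro nitrogen, drawn with a positive formal charge, and one of its oxygens is drawn with a negative formal charge. In the 4-acetylphenyl member, C8 is bonded to a benzene ring carbon, and the acetyl group stands para to that carbon. C8 is in neither bond to H9. It is next to C9, the atom that H9 leaves.

Each product is a dienamine with a methylene end at C9 and a secondary amine nitrogen at N2, bearing H9.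

Both members' barriers are counted from the reactant at its lowest located minimum; every barrier below is an electronic energy at B3LYP-D3(BJ)/def2-SVP; the geometries come from the gas phase for both media; no lower barrier is named where the two lie within 1.0 kcal/mol. In the gas phase, the nitro member has a barrier of 26.5 kcal/mol and the 4-acetylphenyl member one of 24.6 kcal/mol; the 4-acetylphenyl member's is the lower by 1.9 kcal/mol. In a conductor-like polarizable continuum model of acetonitrile the barrier is 27.4 kcal/mol for the nitro member and 24.9 kcal/mol for the 4-acetylphenyl member: the two lie 2.5 kcal/mol apart, and the 4-acetylphenyl member has the lower barrier. Between the gas phase and the conductor-like model of acetonitrile the two barriers move by +0.9 kcal/mol (the nitro member) and +0.3 kcal/mol (the 4-acetylphenyl member); the gap, the 4-acetylphenyl member's barrier less the nitro member's, goes from -1.9 kcal/mol to -2.5 kcal/mol: a move of 0.6 kcal/mol. Over 163 counted pairs, made of 135 reactions of this class, barriers move by 0.5 kcal/mol in the median, gaps by 0.4 kcal/mol, each taken without its sign; in eight of ten pairs the gap moves by 1.0 kcal/mol at most; the order that is called in the gas phase, in 91 pairs, stands in the conductor-like model of acetonitrile in 85, is turned round in none and is too close to call in 6; this pair is among those counted. With a further pair of the class in view, the estimate of the gap in the conductor-like model of acetonitrile is the gap in the gas phase, to within 1.0 kcal/mol in eight cases of ten; against a gap's 0.4 kcal/mol, a barrier's own median move is 0.5 kcal/mol: more, but not twice as much; these numbers are on the change of medium alone, not on how true the continuum model is. Here the gap moves by 0.6 kcal/mol, which is within the allowance of 1.0 kcal/mol; the order of the two holds, with the 4-acetylphenyl member the lower in the gas phase as in the conductor-like model of acetonitrile.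

How often such an estimate holds was counted on some computed cases of the class; for further cases it may hold less often.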